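Start with what sits where in the drawing: `C[CH:8]=[N+:2]=[N-:9].C1COC([C:6]#[CH:5])O1>>C[C@H:8]1[N:2]=[N:9][C:6](C2OCCO2)=[CH:5]1`. In `C[CH:8]=[N+:2]=[N-:9]`, a methyl group and one hydrogen sit on C8, at the carbon end of the chain of C8, N2 and N9, and N9 at the other end carries no group. In `C1COC([C:6]#[CH:5])O1`, C5 bears one hydrogen. C6 carries a five-membered ring with two oxygens, attached through the ring carbon that lies between those oxygens. Two new bonds form, C8-C5 and N9-C6, while C8-N2 drops to a single bond and C5-C6 drops from a triple to a double bond. The product is the five-membered ring of `C[C@@H:8]1[CH:5]=[C:6](C2OCCO2)[N:9]=[N:2]1`, with C8 now a tetrahedral ring atom that keeps its methyl group.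

As drawn, from left to right, this step is a 1,3-dipolar cycloaddition of a diazo compound to an alkyne.

The forecaster reasoned that the ring on C6 would give the alkyne no conjugation. It judged that the alkyne should be an ordinary partner. The forecaster judged that the methyl group on C8 would help the flow of charge and that its cost in the transition state would roughly cancel that help. It reasoned that the complex would lie below the separated partners and that the intrinsic barrier would be moderate. The forecaster expected a strongly exothermic step because two pi bonds would be traded for two new single bonds. It reasoned that the tetrahedral C8 would interrupt conjugation and that this would keep the gain smaller.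

Unless something else is named, barriers are counted from the complex of the two partners and given in electronic energy, in the gas phase, at ωB97M-V/def2-TZVP//B3LYP-D3(BJ)/def2-SVP. For the climb to the saddle point, the calculation finds a barrier that comes to 16.5 kcal/mol above the complex of the two partners, in electronic energy at ωB97M-V/def2-TZVP//B3LYP-D3(BJ)/def2-SVP in the gas phase. The blind forecast of 14.0 kcal/mol for the barrier in electronic energy above the complex of the two partners at ωB97M-V/def2-TZVP//B3LYP-D3(BJ)/def2-SVP in the gas phase was 2.5 kcal/mol too low.

That figure is bare electronic energy, and other kinds of energy can be quoted for the same saddle point. Next comes a barrier that comes to 16.8 kcal/mol above the complex of the two partners, in electronic energy with zero-point energy at ωB97M-V/def2-TZVP//B3LYP-D3(BJ)/def2-SVP in the gas phase. The enthalpy of activation is the difference in heat content between the saddle point and its starting point, with zero-point and thermal energy counted in. For this step the enthalpy figure is a barrier that comes to 15.7 kcal/mol above the complex of the two partners, in enthalpy at ωB97M-V/def2-TZVP//B3LYP-D3(BJ)/def2-SVP in the gas phase. Free energy brings a barrier that comes to 19.4 kcal/mol above the complex of the two partners, in free energy (harmonic, 1 atm) at ωB97M-V/def2-TZVP//B3LYP-D3(BJ)/def2-SVP in the gas phase. Moving the standard state gives a barrier that comes to 19.4 kcal/mol above the complex of the two partners, in free energy (harmonic, 1 M) at ωB97M-V/def2-TZVP//B3LYP-D3(BJ)/def2-SVP in the gas phase. Treating the low modes separately gives a barrier that comes to 18.3 kcal/mol above the complex of the two partners, in free energy (low modes after Grimme, 1 atm) at ωB97M-V/def2-TZVP//B3LYP-D3(BJ)/def2-SVP in the gas phase. With both treatments in place, the step shows a barrier that comes to 18.3 kcal/mol above the complex of the two partners, in free energy (low modes after Grimme, 1 M) at ωB97M-V/def2-TZVP//B3LYP-D3(BJ)/def2-SVP in the gas phase.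

Now the method changes while the structures stay put. Keeping the structures of the saddle point and of the minima on both sides as B3LYP-D3(BJ)/def2-SVP gave them, the barrier in electronic energy above the complex of the two partners in the gas phase is 15.5 kcal/mol at B3LYP-D3(BJ)/def2-SVP, 16.5 kcal/mol at M06-2X/6-311+G(d,p), 14.2 kcal/mol at PBE0-D3(BJ)/def2-SVP and 16.5 kcal/mol at ωB97M-V/def2-TZVP. Two of these values can also be read as shifts. In electronic energy in the gas phase, the change from B3LYP-D3(BJ)/def2-SVP to M06-2X/6-311+G(d,p)//B3LYP-D3(BJ)/def2-SVP moves the barrier, counted from the complex of the two partners, by 1.0 kcal/mol: the two values count as about the same. In electronic energy in the gas phase, the change from B3LYP-D3(BJ)/def2-SVP to PBE0-D3(BJ)/def2-SVP//B3LYP-D3(BJ)/def2-SVP lowers the barrier, counted from the complex of the two partners, by 1.3 kcal/mol.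

Solvent comes last. The barrier, counted from the complex of the two partners, moves by 0.5 kcal/mol on the way from the gas phase into a conductor-like polarizable continuum model of toluene, at B3LYP-D3(BJ)/def2-SVP, in electronic energy: the two values count as about the same. The barrier, counted from the complex of the two partners, moves by 0.6 kcal/mol on the way from the gas phase into the SMD (solvation model based on density) continuum model of toluene, at B3LYP-D3(BJ)/def2-SVP, in electronic energy: the two values count as about the same. The barrier, counted from the complex of the two partners, moves by 1.0 kcal/mol on the way from the gas phase into the SMD (solvation model based on density) continuum model of acetonitrile, at B3LYP-D3(BJ)/def2-SVP, in electronic energy: the two values count as about the same.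

That leaves the ring product. The step has a reaction energy of -57.4 kcal/mol between the minima at the two ends of the path, in electronic energy at ωB97M-V/def2-TZVP//B3LYP-D3(BJ)/def2-SVP in the gas phase. The calculation also holds a reaction energy of -52.8 kcal/mol between the minima at the two ends of the path, in electronic energy at B3LYP-D3(BJ)/def2-SVP in the gas phase. For the end of the path, the blind forecast of -45.0 kcal/mol for the reaction energy in electronic energy between the minima at the two ends of the path at ωB97M-V/def2-TZVP//B3LYP-D3(BJ)/def2-SVP in the gas phase was 12.4 kcal/mol too high.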